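Student: Which new bond has come furthest at the transition state, the one from the carbonyl carbon to the dimethyl-bearing alkene carbon, or the one from the nitrogen to the cyano-bearing alkene carbon?

Tutor: The reaction as drawn: `C[C:5](C)=[CH:6]C#N.O=[C:9]=[NH:7]>>C[C:5]1(C)[C:9](=O)[NH:7][CH:6]1C#N`. An alkene with two methyl groups and a cyano group meets isocyanic acid and closes a ring of four atoms holding an amide group. C5-C9 forms and C6-N7 forms. In the calculation, the reactant end of the path is one complex in which the two partners lie side by side.

The Wiberg bond orders (IAO basis, at B3LYP-D3(BJ)/def2-SVP) of the bonds that change, each at the reactant end of the path, at the transition state and at the product end: C5-C9 0.00, 0.47, 0.89; C6-N7 0.00, 0.21, 0.98; C5-C6 1.75, 1.28, 0.92; N7-C9 2.04, 1.58, 1.17.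

C5-C9 joins the alkene carbon that bears the two methyl groups to the carbonyl carbon, and C6-N7 joins the alkene carbon next to the cyano group to the nitrogen; at the transition state C5-C9, which forms, has gone through 53% of its change in bond order, the most among the bonds that form or break, and C6-N7, which forms, through 22%, the least. The transition state has a single imaginary frequency of 681i cm-1; of the stretching of the two forming bonds in that mode C5-C9 makes up the largest share, 77%.

Again reactant end, transition state, product end of the path: the labelled atoms' IAO charges, at B3LYP-D3(BJ)/def2-SVP, in e: C5 0.11, -0.01, 0.01; C6 -0.23, 0.00, -0.04; N7 -0.47, -0.55, -0.34; C9 0.50, 0.46, 0.43.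

C5 is the ring carbon that keeps both methyl groups, and the largest shift toward negative charge among the labelled atoms on the way to the transition state is C5's: 0.12 e. C6 is the carbon that holds one hydrogen and the cyano group, and among the labelled atoms C6 has become more positive by 0.23 e on the way to the transition state, more than any other. Reactant end of the path, transition state, product end: in that order, the sum of the Wiberg orders of the changing bonds that end at one atom: C5 (C5-C9 and C5-C6): 1.75, 1.75, 1.81, all three within 0.10 of each other; C6 (C6-N7 and C5-C6): 1.75, 1.49, 1.90, the transition state's the lowest of the three.

For the closure of the four-membered ring from the alkene and the isocyanic acid, the calculation gives a barrier of 51.1 kcal/mol in electronic energy above the separated molecules at ωB97M-V/def2-TZVP//B3LYP-D3(BJ)/def2-SVP in the gas phase.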